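Look first at what sits on the reacting atoms. In the diene `[CH2:1]=[CH:4]/[CH:8]=[CH:6]/SC` the methylthio group stands on C6, at one end of the chain C6, C8, C4, C1, and C1 is a plain methylene end. In `[CH2:9]=[CH:3]C(=O)OC` the ester group stands on C3, and C9 is the methylene end. What has to happen? C1-C3 forms and C6-C9 forms, and a six-membered carbon ring results. In the drawn product C4-C8 rises to a double bond, while C1-C4, C8-C6 and C3-C9 each drop to a single bond. The path we follow is the exo one, with the ester carbonyl group turned s-cis to the C3-C9 double bond.

How high would you place the climb with no computer at hand? The forecaster reasoned that the sulfur group would make the diene a good donor. It reasoned that the ester would make its partner a good acceptor. Such a matched pair should react over a barrier on the low side for a cycloaddition. The forecaster thought that the exo approach would cost only a small penalty. For the reaction energy, it reasoned that trading two pi bonds for two sigma bonds should release a great deal of energy, and that the methylthio group would change little in this.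

Before any energy you need a convention: unless something else is named, an energy here is an electronic energy at ωB97M-V/def2-TZVP on geometries from B3LYP-D3(BJ)/def2-SVP in the gas phase, and a barrier is counted from the separated molecules. For this saddle point the calculation finds a barrier in electronic energy above the separated molecules at ωB97M-V/def2-TZVP//B3LYP-D3(BJ)/def2-SVP in the gas phase that comes to 17.0 kcal/mol. The blind forecast of 18.0 kcal/mol for the barrier in electronic energy above the separated molecules at ωB97M-V/def2-TZVP//B3LYP-D3(BJ)/def2-SVP in the gas phase lies 1.0 kcal/mol over the calculated value and counts as a hit. On the product side there is a -46.1 kcal/mol reaction energy in electronic energy between the separate, relaxed molecules of the two sides at ωB97M-V/def2-TZVP//B3LYP-D3(BJ)/def2-SVP in the gas phase. As for that energy, the blind forecast of -41.0 kcal/mol for the reaction energy in electronic energy between the separate, relaxed molecules of the two sides at ωB97M-V/def2-TZVP//B3LYP-D3(BJ)/def2-SVP in the gas phase lies 5.1 kcal/mol over the calculated value.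

What do other levels make of the same saddle point? Here you see that on the geometries optimised at B3LYP-D3(BJ)/def2-SVP, the saddle point's and those of the minima on both sides, the barrier in electronic energy above the separated molecules in the gas phase comes to 10.8 kcal/mol at B3LYP-D3(BJ)/def2-SVP, 14.8 kcal/mol at B3LYP-D3(BJ)/def2-TZVP, 18.6 kcal/mol at ωB97X-D/def2-TZVP and 17.0 kcal/mol at ωB97M-V/def2-TZVP. Taking the shifts one at a time, set against B3LYP-D3(BJ)/def2-SVP, B3LYP-D3(BJ)/def2-TZVP//B3LYP-D3(BJ)/def2-SVP raises the barrier, counted from the separated molecules, by 4.0 kcal/mol, both in electronic energy in the gas phase. Likewise, set against B3LYP-D3(BJ)/def2-SVP, ωB97X-D/def2-TZVP//B3LYP-D3(BJ)/def2-SVP raises the barrier, counted from the separated molecules, by 7.9 kcal/mol, both in electronic energy in the gas phase. And the medium? For toluene, going from the gas phase to a conductor-like polarizable continuum model of toluene at B3LYP-D3(BJ)/def2-SVP, in electronic energy, moves the barrier, counted from the separated molecules, by 1.0 kcal/mol, which counts as about the same. For acetonitrile, going from the gas phase to a conductor-like polarizable continuum model of acetonitrile at B3LYP-D3(BJ)/def2-SVP, in electronic energy, raises the barrier, counted from the separated molecules, by 1.8 kcal/mol.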